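In `FC(F)(F)[C:1]#[N+:4][O-:5].COc1ccc([N:7]=[C:3]=O)cc1>>COc1ccc(-[n:7]2[c:1](C(F)(F)F)[n:4][o:5][c:3]2=O)cc1`, the molecule on the left carries a trifluoromethyl group directly on C1, and C1 is triple-bonded to N4. N4 has a formal positive charge and holds O5, which has a formal negative charge. The molecule beside it is an isocyanate: N7 sits on a benzene ring with a methoxy group at the opposite position, and C3 stands between N7 and its oxygen. As drawn, from left to right, this step is a 1,3-dipolar cycloaddition of a nitrile oxide to an isocyanate.

Two bonds form, C1-N7 and O5-C3, while C1-N4 drops to a double bond and N7-C3 drops to a single bond. The product has a five-membered ring, with the trifluoromethyl group on C1, the methoxy-bearing benzene ring on N7 and a carbonyl at C3. A bench chemist wants one number for this step, the barrier, yet one saddle point can carry several. From where is the barrier counted? And how much does the answer move with the level of theory?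

Unless something else is named, barriers are counted from the separated molecules and given in electronic energy, in the gas phase, at ωB97M-V/def2-TZVP//B3LYP-D3(BJ)/def2-SVP. For this pair the calculation finds a barrier that comes to 22.4 kcal/mol in electronic energy above the separated molecules at ωB97M-V/def2-TZVP//B3LYP-D3(BJ)/def2-SVP in the gas phase.

Two molecules can also meet and sit as a complex, the minimum at the reactant end of the path, and the count can begin there. From that complex, the same saddle point has a barrier that comes to 28.6 kcal/mol in electronic energy above the complex of the two partners at ωB97M-V/def2-TZVP//B3LYP-D3(BJ)/def2-SVP in the gas phase. How far apart do the two zeros lie on the level used for the geometries? Counted from the complex of the two partners the barrier in electronic energy at B3LYP-D3(BJ)/def2-SVP in the gas phase is 8.7 kcal/mol higher than counted from the separated molecules. Keep basis-set superposition in mind: with a double-zeta basis, partners that sit close use each other's basis functions, so the complex and the saddle point both come out a few kcal/mol too low relative to the separated molecules.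

Now keep every structure as it is and change only the method behind the energy. With the saddle point and the minima on both sides kept as optimised at B3LYP-D3(BJ)/def2-SVP, the barrier in electronic energy above the separated molecules in the gas phase comes to 19.8 kcal/mol at B3LYP-D3(BJ)/def2-SVP, 17.5 kcal/mol at B3LYP-D3(BJ)/6-31G(d), 24.1 kcal/mol at M06-2X/6-311+G(d,p), 23.6 kcal/mol at PBE0-D3(BJ)/def2-TZVP and 22.4 kcal/mol at ωB97M-V/def2-TZVP. Three of these levels can also be held against the geometry's own level. First, set against B3LYP-D3(BJ)/def2-SVP, B3LYP-D3(BJ)/6-31G(d)//B3LYP-D3(BJ)/def2-SVP lowers the barrier, counted from the separated molecules, by 2.3 kcal/mol; both barriers are in electronic energy in the gas phase. Then, set against B3LYP-D3(BJ)/def2-SVP, M06-2X/6-311+G(d,p)//B3LYP-D3(BJ)/def2-SVP raises the barrier, counted from the separated molecules, by 4.3 kcal/mol; both barriers are in electronic energy in the gas phase. Last, set against B3LYP-D3(BJ)/def2-SVP, PBE0-D3(BJ)/def2-TZVP//B3LYP-D3(BJ)/def2-SVP raises the barrier, counted from the separated molecules, by 3.8 kcal/mol; both barriers are in electronic energy in the gas phase.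

Where does the step lead? The path has a -42.4 kcal/mol reaction energy in electronic energy between the minima at the two ends of the path at B3LYP-D3(BJ)/def2-SVP in the gas phase. The step shows a -51.9 kcal/mol reaction energy in electronic energy between the minima at the two ends of the path at ωB97M-V/def2-TZVP//B3LYP-D3(BJ)/def2-SVP in the gas phase.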